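`[CH2:1]=[N+:4]=[N-:7].N#CC[C:8]#[CH:9]`

Student: Could you take me through what happens to the bonds when this diazo compound meets this alkyne?

Tutor: Gladly. Begin with the ring of five atoms in which the bonds change: C1, N4 and N7 from one partner, C8 and C9 from the other. Here is the reaction as drawn: `[CH2:1]=[N+:4]=[N-:7].N#CC[C:8]#[CH:9]>>N#CC[C:8]1=[CH:9][N:7]=[N:4][CH2:1]1`. The step drawn here, read from left to right, is a 1,3-dipolar cycloaddition of a diazo compound to an alkyne.

Read the left side atom by atom. In the diazo partner, C1 is a methylene end, double-bonded to N4, which bears the positive formal charge, and N4 is double-bonded to N7, which bears the negative one. In the alkyne partner, C9 is the terminal carbon of the triple bond and carries one hydrogen. C8 is the other carbon of that triple bond, and it carries a methylene group that leads on to the cyano group. The cyano group stands outside the ring on both sides of the arrow.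

Now read the right side. Two bonds form, C1-C8 and N7-C9, and a five-membered ring closes through C1, N4, N7, C9 and C8. C1-N4 drops to a single bond. C8-C9 is drawn triple on the left and double on the right. The formal charges are gone from the drawing.

Now the path itself, with a word on convention: what follows is electronic energy at B3LYP-D3(BJ)/def2-SVP in the gas phase, with each barrier counted from the complex of the two partners, wherever nothing else is named. As for the bonds, bond orders are Wiberg bond orders in the IAO basis.

Look at the pair C1 and C8, and at the pair N7 and C9. In the calculation, 3% into the stretch of the path in which the bonds change, the electronic energy at B3LYP-D3(BJ)/def2-SVP in the gas phase stands at 8.8 kcal/mol above the complex of the two partners; C1-C8 is 2.63 Å long (bond order 0.07), N7-C9 is 2.60 Å long (0.06).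

Where does the transition state lie? On the computed path, 31% of the stretch of the path in which the bonds change lies before the transition state.

How high does that transition state stand? The calculation gives a 16.4 kcal/mol barrier above the complex of the two partners, in electronic energy at B3LYP-D3(BJ)/def2-SVP in the gas phase. The same transition state comes out with an 18.4 kcal/mol barrier above the complex of the two partners, in electronic energy at ωB97M-V/def2-TZVP//B3LYP-D3(BJ)/def2-SVP in the gas phase.

How much of their change in bond order have the two forming bonds made at the transition state? At the transition state the two forming bonds stand, on average, at 27% of their change in bond order; under 40% counts as early and over 60% as late, so it is early; the per cent of the stretch measures something else, the place on the way. Along the path the bonds change in one stage.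

Look again at C1-C8 and N7-C9. On the computed path, 98% into the stretch of the path in which the bonds change, the electronic energy at B3LYP-D3(BJ)/def2-SVP in the gas phase stands at 42.8 kcal/mol below the complex of the two partners; C1-C8 is 1.51 Å long (bond order 1.00), N7-C9 is 1.58 Å long (1.00). At 98% of that stretch the path is not yet at its end: the energy there lies 8.0 kcal/mol above the minimum at the product end of the path. The step has a -50.8 kcal/mol reaction energy between the minima at the two ends of the path, in electronic energy at B3LYP-D3(BJ)/def2-SVP in the gas phase.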